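`C=C/[CH:3]=[C:5](/[CH:1]=C)[NH2:7]`

Let us start with the bonds. C3-C1 forms and C5-C1 breaks, so the vinyl group that begins at C1 leaves C5 and lands on the neighbouring carbon C3. We draw the reactant as `C=C/[CH:3]=[C:5](/[CH:1]=C)[NH2:7]`: C5 carries the amino nitrogen N7, the vinyl group through C1, and a double bond to C3. In the product, `C=C[CH:3]([CH:1]=C)[C-:5]=[NH2+:7]`, C3 holds both vinyl groups and one hydrogen, and C5 is left with two neighbours, C3 and N7. C5-C3 drops to a single bond. C5-N7 rises to a double bond. As drawn, C5 then bears a negative formal charge and N7 a positive one.

At the saddle point C1, C3 and C5 form a three-membered ring, with C1 bridging the two carbons between which it travels. The C5-N7 bond lies outside that ring.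

All structures along this path, the saddle point and the minima on either side of it, come from optimisation at B3LYP-D3(BJ)/def2-SVP. The other levels are single points on those same structures.

What do we want to know? How high is the climb for such a shift of a vinyl group? How does the number differ when we keep the structures and take another level? And what does the product cost against the reactant?

Before any number goes on the board, we fix the convention: energies are given in electronic energy at B3LYP-D3(BJ)/def2-SVP in the gas phase, unless something else is named, and a barrier is counted from the minimum at the reactant end of the path.

We take the shifts before the barriers. With the same basis set, set against B3LYP-D3(BJ)/def2-SVP, B3LYP/def2-SVP//B3LYP-D3(BJ)/def2-SVP moves the barrier, counted from the minimum at the reactant end of the path, by 0.3 kcal/mol, which counts as about the same, both in electronic energy in the gas phase. Turning to the other level on our board, set against B3LYP-D3(BJ)/def2-SVP, M06-2X/def2-TZVP//B3LYP-D3(BJ)/def2-SVP lowers the barrier, counted from the minimum at the reactant end of the path, by 1.2 kcal/mol, both in electronic energy in the gas phase.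

Now the barriers themselves, in that order: the barrier in electronic energy above the minimum at the reactant end of the path in the gas phase, always with the saddle point and the minima on both sides as optimised at B3LYP-D3(BJ)/def2-SVP, comes to 74.2 kcal/mol at B3LYP-D3(BJ)/def2-SVP, 73.9 kcal/mol at B3LYP/def2-SVP and 72.9 kcal/mol at M06-2X/def2-TZVP.

Then the two ends of the path. For the geometry's own level we write a reaction energy in electronic energy between the minima at the two ends of the path at B3LYP-D3(BJ)/def2-SVP in the gas phase that comes to 45.5 kcal/mol. Beside it we put a reaction energy in electronic energy between the minima at the two ends of the path at B3LYP/def2-SVP//B3LYP-D3(BJ)/def2-SVP in the gas phase that comes to 45.9 kcal/mol. The third entry is a reaction energy in electronic energy between the minima at the two ends of the path at M06-2X/def2-TZVP//B3LYP-D3(BJ)/def2-SVP in the gas phase that comes to 42.3 kcal/mol.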